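Consider first the groups as drawn in `N#C[C:11]1=[C:4](C#N)[C@@H:8]2[CH2:5][CH2:1][C@H:7]1[CH:9]=[C:6]2OC(F)(F)F`. A cyano group sits on C11 and another on C4, the two carbons of the C4-C11 double bond. A trifluoromethoxy group sits on C6, one end of the C9-C6 double bond. C7 and C8 each carry one hydrogen: C7 is bonded to C11, C9 and C1, and C8 is bonded to C4, C6 and C5. The carbons C11, C4, C8, C6, C9 and C7 make up one closed ring. C1 and C5 are methylene carbons bonded to each other, and they link C7 to C8 as a two-carbon bridge across that ring.

The step as drawn is `N#C[C:11]1=[C:4](C#N)[C@@H:8]2[CH2:5][CH2:1][C@H:7]1[CH:9]=[C:6]2OC(F)(F)F>>N#C[c:11]1[c:4](C#N)[cH:8][c:6](OC(F)(F)F)[cH:9][cH:7]1.[CH2:5]=[CH2:1]`.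

The step drawn here, read from left to right, is a retro-Diels-Alder loss of an alkene from a bicyclooctadiene to an arene.

Two bonds break, C8-C5 and C7-C1, and the bridge leaves as ethylene, `C=C`, while the ring remains as the arene `N#Cc1ccc(OC(F)(F)F)cc1C#N`.

The forecaster reasoned that the surroundings of C7 and C8 were nearly symmetric, and it concluded that the substituents should not tell the two bonds apart. Both bonds should stretch together through one transition state in a single stage. The forecaster expected a large driving force from formation of the arene, and it judged that the transition state should be early. The forecaster reasoned from reactions of this kind for the height of the barrier, and it assumed that the cyano groups should not raise it.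

Two conventions apply from here on. Barriers are counted from the minimum at the reactant end of the path; unless something else is named they are given in electronic energy, in the gas phase, at B3LYP-D3(BJ)/def2-SVP. By bond order is meant the Wiberg bond order in the IAO basis.

Where does the transition state lie? The transition state lies at 46% of the stretch of the path in which the bonds change. The bonds to look at there are C8-C5 and C7-C1. 46% into the stretch of the path in which the bonds change, the electronic energy at B3LYP-D3(BJ)/def2-SVP in the gas phase stands at 30.6 kcal/mol above the minimum at the reactant end of the path; C8-C5 is 2.11 Å long (bond order 0.46), C7-C1 is 2.12 Å long (0.46). C7-C1 and C8-C5 are about equally far along at the transition state.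

Do C8-C5 and C7-C1 change together or one after the other? The blind forecast that the two bonds would change together along the path holds: along the path C7-C1 and C8-C5 change together. C8-C5 is half changed at 45% of the stretch of the path in which the bonds change, and C7-C1 is half changed at 44% of that stretch.

On the position of the transition state, the blind forecast that the transition state would be early does not hold: the two breaking bonds have made 52% of their change in bond order at the transition state, on average: by that measure (under 40% early, over 60% late) it is central; where it lies on the way, in per cent of the stretch, is another measure.

For the height of the climb, the calculation gives a barrier of 37.2 kcal/mol in electronic energy above the minimum at the reactant end of the path at ωB97M-V/def2-TZVP//B3LYP-D3(BJ)/def2-SVP in the gas phase. Beside it stands a barrier of 30.6 kcal/mol in electronic energy above the minimum at the reactant end of the path at B3LYP-D3(BJ)/def2-SVP in the gas phase. The blind forecast of 31.0 kcal/mol for the barrier in electronic energy above the minimum at the reactant end of the path at B3LYP-D3(BJ)/def2-SVP in the gas phase lies 0.4 kcal/mol over the calculated value and counts as a hit.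

The blind forecast that the path would run in one stage holds: the path runs in one stage.

Beyond the transition state, attention stays on C8-C5 and C7-C1. 99% into the stretch of the path in which the bonds change, the electronic energy at B3LYP-D3(BJ)/def2-SVP in the gas phase stands at 11.8 kcal/mol above the minimum at the reactant end of the path; C8-C5 is 2.63 Å long (bond order 0.05), C7-C1 is 2.63 Å long (0.05).

At 99% of that stretch the path is not yet at its end: the energy there lies 12.1 kcal/mol above the minimum at the product end of the path. A reaction energy in electronic energy between the minima at the two ends of the path at B3LYP-D3(BJ)/def2-SVP in the gas phase that comes to -0.3 kcal/mol. B3LYP-D3(BJ)/def2-SVP puts this step's reaction energy too low: on the same geometries ωB97M-V/def2-TZVP gives +4.0 kcal/mol. In electronic energy the step is therefore uphill, not downhill.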